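In `O[c:8]1[n:3][c:13]([NH2:6])[cH:12][nH:2]1` the ring has five members, C8, N3, C13, C12 and N2, and is drawn with delocalised ring bonds. C8 is the ring carbon between the two ring nitrogens and bears a hydroxyl group, whose oxygen is unlabelled. N3 is the ring nitrogen that carries nothing outside the ring; it joins C8 to C13. C13 is the ring carbon that bears the amino group, whose nitrogen is N6. C12 is the ring carbon next to C13 and carries one hydrogen. N2 is the ring nitrogen that carries a hydrogen; it joins C12 to C8.

In `CC1=[N:7][CH:5](C)[CH2:14]CO1` the ring has six members: an unlabelled carbon with a methyl group, N7, C5, C14, an unlabelled methylene carbon and an oxygen. N7 is an imine nitrogen, doubly bonded to the methyl-bearing ring carbon and singly bonded to C5. That ring carbon is also bonded to the ring oxygen. C5 is a saturated ring carbon with four partners: N7, C14, a methyl group and the hydrogen H5. C14 is a ring methylene carbon that links C5 to the other methylene group, which is bonded to the oxygen.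

The first reaction is `O[c:8]1[n:3][c:13]([NH2:6])[cH:12][nH:2]1>>O[C+:8]([N:3]=[C:13]=[CH:12][NH2:6])[NH-:2]`. N6-C12 forms, N6-C13 breaks and C12-N2 breaks. The amino group moves from C13 to the neighbouring carbon C12, and the ring opens where C12 was joined to N2. The product `O[C+:8]([N:3]=[C:13]=[CH:12][NH2:6])[NH-:2]` is an open chain. C13 now carries no substituent and is drawn with one double bond to N3 and one to C12. C12 carries its hydrogen and the amino group. C8 keeps the hydroxyl group, N3 and N2, and is drawn with a positive formal charge. N2 is a chain end with one hydrogen and a negative formal charge. Every bond to hydrogen of the reactant is found again in the product. At the transition state the reacting atoms form a ring of six atoms.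

The second reaction is `CC1=[N:7][CH:5](C)[CH2:14]CO1>>CC(OC[CH3:14])=[N+:7]=[C-:5]C`. C14-H5 forms, C5-H5 breaks and C5-C14 breaks. C5-N7 rises to a double bond. The hydrogen H5 moves from C5 to the neighbouring carbon C14, and the ring opens between these two carbons. The product `CC(OC[CH3:14])=[N+:7]=[C-:5]C` is an open chain. C14 is now a methyl carbon, the end of an ethoxy group. N7 is drawn with a double bond on either side and a positive formal charge. C5 keeps its methyl group, carries no hydrogen and is drawn with a negative formal charge. Three of the four named atoms form a ring at the transition state, and a bond that changes lies outside it.

Read off the drawings, the two reactions are alike in several respects. In each, one bond forms and two break. Each starts from a ring that holds nitrogen and opens it by cutting one ring bond. Each moves a substituent from one ring carbon to the ring carbon next to it. Each ends in an open chain with two double bonds that share one atom, and each product is drawn with one positive and one negative formal charge. They differ in much else. The molecule of the first reaction has a five-membered ring with delocalised ring bonds and three nitrogen atoms; that of the second has a six-membered ring with one nitrogen, one oxygen and one double bond. The ring bond cut in the first reaction joins carbon to nitrogen, the one cut in the second joins carbon to carbon. The substituent that moves is an amino group in the first reaction and a hydrogen atom in the second. The atom shared by the two double bonds is a carbon in the first product and a nitrogen in the second. The negative formal charge stands on nitrogen in the first product and on carbon in the second. As to the migrating atom and the count of molecules, in the second reaction a hydrogen is among the atoms whose bonds form or break, in the first reaction none is; both start from one molecule and end as one.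

The level is ωB97M-V/def2-TZVP on geometries from B3LYP-D3(BJ)/def2-SVP in the gas phase throughout; each barrier is counted from the minimum at the reactant end of the path. A frequency calculation at B3LYP-D3(BJ)/def2-SVP gives the zero-point and thermal terms; the temperature is 298.15 K. The barrier of the first reaction, kind by kind, in kcal/mol: 85.3 (electronic energy), 82.3 (with zero-point energy), 82.4 (enthalpy), 82.0 (free energy, harmonic, 1 atm), 82.0 (free energy, low modes after Grimme, 1 M). The barrier of the second reaction, kind by kind, in kcal/mol: 84.8 (electronic energy), 79.0 (with zero-point energy), 79.5 (enthalpy), 78.5 (free energy, harmonic, 1 atm), 78.5 (free energy, low modes after Grimme, 1 M). Moving the standard state from 1 atm to 1 M leaves both free-energy barriers as they are: in each reaction one species goes in and one saddle point comes out. The low modes' treatment after Grimme moves the first reaction's barrier by 0.0 and the second's by 0.0 kcal/mol in the last step, apart from the standard state.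

For the two ring openings, in electronic energy the two barriers lie within 1.0 kcal/mol of each other; in free energy (low modes after Grimme, 1 M) the first reaction's is the higher by 3.5 kcal/mol. Where the amino group shifts from C13 to C12, the first reaction's zero-point step, -3.0 kcal/mol, lies between the first and the last tenth of the 117 reactions from one molecule with no hydrogen among the atoms whose bonds form or break, whose changing bonds close a ring of six: median -2.2, first and last tenth -3.9 and -0.5 kcal/mol. H5 travels from the carbon C5 to the carbon C14, and among the 830 reactions from one molecule, where a hydrogen goes from carbon to carbon, the zero-point step has a median of -3.7 and its first and last tenth at -5.2 and -2.7 kcal/mol: the second reaction's, -5.8 kcal/mol, lies below the first. Between the amino shift and the hydrogen shift, with zero-point energy the second reaction's barrier changes by -5.8 and the first reaction's by -3.0 kcal/mol: the lower step, by 2.8 kcal/mol, is the second reaction's. Counted off the drawing, the reactant of the first reaction has five bonds to hydrogen: one on the hydroxyl oxygen, two on N6, one on C12 and one on N2. The reactant of the second reaction has eleven: three in each of two methyl groups, two in each of two methylene groups and the one from C5 to H5. Beside the two counts, the first reaction has five modes above 2,500 cm-1 in the reactant and five at the saddle point; the second has eleven and ten; in both the first count equals the number of bonds to hydrogen atoms; in the second reaction one bond to hydrogen breaks, C5-H5, and one such mode is missing at the saddle point; in the first reaction none breaks and none is missing. With C5-H5 among the breaking bonds of the hydrogen shift, the first reaction's zero-point step has -0.5 from the modes above 2,500 cm-1 and -2.5 kcal/mol from all other modes together, the second's -4.5 and -1.3 kcal/mol: the part of the modes above 2,500 cm-1 is the lower in the second reaction, by 4.0 kcal/mol. In the pair made of an amino shift and a hydrogen shift, the zero-point step is the lower where a hydrogen is among the atoms whose bonds form or break, as in 79 of 100 pairs of this kind. In the second reaction the bond to hydrogen that is being broken has lost its stiff stretch at the saddle point: that motion has become the way over the barrier; half a quantum of a stretch near 3,000 cm-1, some 4 kcal/mol, is no longer there to be paid.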